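In `C[C:7](C)([S@@+:2](c1ccccc1F)[CH2-:4])[CH3:9]>>Fc1ccccc1[S:2][CH3:4].C[C:7](C)=[CH2:9]`, which bonds have to be made and broken, and how high is the barrier?

H9-C4 has to form, while H9-C9 and C7-S2 have to break. The step drawn here, read from left to right, is an alpha',beta elimination of a free sulfonium ylide over five centres, the ylide carbon taking the beta hydrogen, giving an alkene and a sulfide. Start with the reactant, `[CH2-:4][S@+:2](c1ccccc1F)[C:7](C)(C)[CH3:9]`. Its sulfur, S2, carries a formal positive charge and three carbon substituents: the methylene carbon C4, which carries a formal negative charge; the central carbon C7 of a tert-butyl group; and a benzene ring with fluorine on the ring carbon next to the one bonded to S2. As drawn, S2 is a stereocentre. C7 bears two methyl groups and C9, a third methyl carbon, and H9 is one of the three hydrogens on C9. Along the bonds, the reacting atoms form a chain: C4 is bonded to S2, S2 to C7, C7 to C9, and C9 to H9. On the product side stand two molecules. In `[CH3:4][S:2]c1ccccc1F`, S2 carries no formal charge, and C4 is a methyl carbon that now holds the former H9. In `[CH2:9]=[C:7](C)C`, C9-C7 rises to a double bond, and C9 is a methylene end. B3LYP-D3(BJ)/def2-SVP, gas phase, for energies, geometries and harmonic frequencies alike; in this class one molecule passes through the saddle point, and both barriers count from the reactant at its lowest located minimum. Zero-point energy is what a molecule's vibrations keep at absolute zero; a barrier takes in its change from starting point to saddle point. The correction of -2.2 kcal/mol carries this step's electronic barrier, 9.2 kcal/mol, to the barrier with zero-point energy, 7.0 kcal/mol. 62 steps counted for the class: a median correction of -2.2 kcal/mol, four in five between -2.4 kcal/mol and -1.9 kcal/mol; this step's correction lies inside that range. An estimate for a further step of the class: its electronic barrier with 2.2 kcal/mol taken off, give or take 0.3 kcal/mol; at least four counted steps in five bear that out. Here: 7.0 kcal/mol with the median correction, 7.0 kcal/mol by the calculation: 0.0 kcal/mol apart, inside the margin. B3LYP-D3(BJ)/def2-SVP puts this step's electronic barrier too low: on the same geometries ωB97M-V/def2-TZVP gives 20.1 kcal/mol.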